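Let us look first at the groups on the reacting atoms in `C=C[N:1]=[N+:5]=[N-:8].C[C:9]#[C:2]c1cccnc1>>C=C[n:1]1[n:5][n:8][c:2](-c2cccnc2)[c:9]1C`: N1 carries the vinyl group, N8 is the free end of the azide, C9 carries the methyl group and C2 carries the pyridine ring. As drawn, from left to right, this step is a 1,3-dipolar cycloaddition of an azide to an alkyne. The new bonds N1-C9 and N8-C2 close a ring of five atoms, and that ring holds the methyl-bearing C9 next to the vinyl-bearing N1.

Before the calculation comes in, we can ask what the drawing alone would lead someone to expect. The forecaster reasoned that an alkyne with two substituents would take up an azide only with difficulty. It thought that the methyl group and the pyridine ring would have to swing out of the way. It reasoned that the pyridine ring would help slightly and that the vinyl group would make the azide a little more reactive. The forecaster judged that the methyl group beside N1 would still cost energy at the transition state. It expected a barrier above that of a terminal alkyne. For the overall step, the forecaster reasoned that trading a carbon-carbon pi bond and the azide pi system for two new sigma bonds would release a great deal of energy. It thought that conjugation with the new ring would add a little stabilisation and that the methyl and vinyl groups side by side would take a little back.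

Before we write an energy, we fix the convention: the level is ωB97M-V/def2-TZVP//B3LYP-D3(BJ)/def2-SVP in the gas phase and the energies are given in electronic energy, unless something else is named; a barrier is counted from the separated molecules. For our saddle point the calculation finds a barrier in electronic energy above the separated molecules at ωB97M-V/def2-TZVP//B3LYP-D3(BJ)/def2-SVP in the gas phase that comes to 21.9 kcal/mol. The blind forecast of 25.5 kcal/mol for the barrier in electronic energy above the separated molecules at ωB97M-V/def2-TZVP//B3LYP-D3(BJ)/def2-SVP in the gas phase came out 3.6 kcal/mol too high.

Now we go through the kinds of energy. Zero-point energy is the energy of vibration that a molecule keeps even in its lowest vibrational state. With that term we reach a barrier in electronic energy with zero-point energy above the separated molecules at ωB97M-V/def2-TZVP//B3LYP-D3(BJ)/def2-SVP in the gas phase that comes to 22.5 kcal/mol. Going from electronic energy to electronic energy with zero-point energy at B3LYP-D3(BJ)/def2-SVP in the gas phase moves the barrier, counted from the separated molecules, by 0.6 kcal/mol, which counts as about the same. Next on the board goes a barrier in enthalpy above the separated molecules at ωB97M-V/def2-TZVP//B3LYP-D3(BJ)/def2-SVP in the gas phase that comes to 22.1 kcal/mol. Going from electronic energy to enthalpy at B3LYP-D3(BJ)/def2-SVP in the gas phase moves the barrier, counted from the separated molecules, by 0.2 kcal/mol, which counts as about the same. The free energy gives us a barrier in free energy (harmonic, 1 atm) above the separated molecules at ωB97M-V/def2-TZVP//B3LYP-D3(BJ)/def2-SVP in the gas phase that comes to 34.7 kcal/mol. Going from electronic energy to free energy (harmonic, 1 atm) at B3LYP-D3(BJ)/def2-SVP in the gas phase raises the barrier, counted from the separated molecules, by 12.8 kcal/mol. A different treatment of the low modes brings us to a barrier in free energy (low modes after Grimme, 1 atm) above the separated molecules at ωB97M-V/def2-TZVP//B3LYP-D3(BJ)/def2-SVP in the gas phase that comes to 35.6 kcal/mol. Going from electronic energy to free energy (low modes after Grimme, 1 atm) at B3LYP-D3(BJ)/def2-SVP in the gas phase raises the barrier, counted from the separated molecules, by 13.7 kcal/mol. The standard state is our last choice, and here we write a barrier in free energy (harmonic, 1 M) above the separated molecules at ωB97M-V/def2-TZVP//B3LYP-D3(BJ)/def2-SVP in the gas phase that comes to 32.8 kcal/mol. With both choices made, we have a barrier in free energy (low modes after Grimme, 1 M) above the separated molecules at ωB97M-V/def2-TZVP//B3LYP-D3(BJ)/def2-SVP in the gas phase that comes to 33.7 kcal/mol.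

Now we keep the geometries and vary the level, and the barrier in electronic energy above the separated molecules in the gas phase, always with the saddle point and the minima on both sides as optimised at B3LYP-D3(BJ)/def2-SVP, comes to 15.7 kcal/mol at B3LYP-D3(BJ)/def2-SVP, 22.0 kcal/mol at M06-2X/6-311+G(d,p), 16.0 kcal/mol at PBE0-D3(BJ)/def2-SVP and 21.9 kcal/mol at ωB97M-V/def2-TZVP. Set against B3LYP-D3(BJ)/def2-SVP, M06-2X/6-311+G(d,p)//B3LYP-D3(BJ)/def2-SVP raises the barrier, counted from the separated molecules, by 6.3 kcal/mol, both in electronic energy in the gas phase. Set against B3LYP-D3(BJ)/def2-SVP, PBE0-D3(BJ)/def2-SVP//B3LYP-D3(BJ)/def2-SVP moves the barrier, counted from the separated molecules, by 0.3 kcal/mol, which counts as about the same, both in electronic energy in the gas phase.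

Where does the step lead? The path shows a -63.2 kcal/mol reaction energy in electronic energy between the minima at the two ends of the path at B3LYP-D3(BJ)/def2-SVP in the gas phase. We also write a -65.9 kcal/mol reaction energy in electronic energy between the minima at the two ends of the path at ωB97M-V/def2-TZVP//B3LYP-D3(BJ)/def2-SVP in the gas phase. The molecules show a -70.6 kcal/mol reaction energy in electronic energy between the separate, relaxed molecules of the two sides at ωB97M-V/def2-TZVP//B3LYP-D3(BJ)/def2-SVP in the gas phase. The blind forecast of -58.0 kcal/mol for the reaction energy in electronic energy between the separate, relaxed molecules of the two sides at ωB97M-V/def2-TZVP//B3LYP-D3(BJ)/def2-SVP in the gas phase came out 12.6 kcal/mol too high.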